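Five atoms make up the ring of reacting atoms at the saddle point of `C[C:8]#[N+:6][O-:7].CC(C)N(C)[C:2]#[N:5]>>CC(C)N(C)[c:2]1[o:7][n:6][c:8](C)[n:5]1`: C8, N6 and O7 come from `C[C:8]#[N+:6][O-:7]`, and C2 and N5 come from `CC(C)N(C)[C:2]#[N:5]`. As drawn, from left to right, this step is a 1,3-dipolar cycloaddition of a nitrile oxide to a nitrile. In the drawing of the first partner, C8 carries the methyl group and is triply bonded to N6, which bears a positive formal charge, while O7 bears a negative one. In the second partner, C2 carries the amino group with its methyl and isopropyl substituents and is triply bonded to N5. Two bonds form: C8-N5 closes one side of the new ring and O7-C2 closes the other. The drawing shows no bond that breaks, and the product is a five-membered ring running through C2, O7, N6, C8 and N5.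

The saddle point and the minima on both sides were optimised at B3LYP-D3(BJ)/def2-SVP in the gas phase, and every other level here is a single point on those geometries. How high is the barrier at the geometry's own level? How far does the number differ at the other levels, and what does the dispersion term do to it? For all that comes next, energies are given in electronic energy at B3LYP-D3(BJ)/def2-SVP in the gas phase, unless something else is named, and a barrier is counted from the separated molecules.

A change of basis set comes first: going from B3LYP-D3(BJ)/def2-SVP to B3LYP-D3(BJ)/6-31G(d)//B3LYP-D3(BJ)/def2-SVP, in electronic energy in the gas phase, moves the barrier, counted from the separated molecules, by 0.6 kcal/mol, which counts as about the same. Next stands the dispersion term itself: at B3LYP-D3(BJ)/def2-SVP, in electronic energy, the D3(BJ) dispersion term lowers the barrier, counted from the separated molecules, by 4.9 kcal/mol. A change of basis set and dispersion term in one move comes after that: going from B3LYP-D3(BJ)/def2-SVP to B3LYP/6-31G(d)//B3LYP-D3(BJ)/def2-SVP, in electronic energy in the gas phase, raises the barrier, counted from the separated molecules, by 4.4 kcal/mol. Two further levels bring another functional with other basis sets. For the first of them, going from B3LYP-D3(BJ)/def2-SVP to ωB97X-D/6-311+G(d,p)//B3LYP-D3(BJ)/def2-SVP, in electronic energy in the gas phase, raises the barrier, counted from the separated molecules, by 5.1 kcal/mol. For the second, going from B3LYP-D3(BJ)/def2-SVP to ωB97X-D/def2-TZVP//B3LYP-D3(BJ)/def2-SVP, in electronic energy in the gas phase, raises the barrier, counted from the separated molecules, by 6.6 kcal/mol.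

Now the barriers themselves, in the same order. The starting point is a barrier of 8.4 kcal/mol in electronic energy above the separated molecules at B3LYP-D3(BJ)/def2-SVP in the gas phase. Next comes a barrier of 7.8 kcal/mol in electronic energy above the separated molecules at B3LYP-D3(BJ)/6-31G(d)//B3LYP-D3(BJ)/def2-SVP in the gas phase. The series continues with a barrier of 13.3 kcal/mol in electronic energy above the separated molecules at B3LYP/def2-SVP//B3LYP-D3(BJ)/def2-SVP in the gas phase. After it stands a barrier of 12.8 kcal/mol in electronic energy above the separated molecules at B3LYP/6-31G(d)//B3LYP-D3(BJ)/def2-SVP in the gas phase. The two remaining levels give a barrier of 13.5 kcal/mol in electronic energy above the separated molecules at ωB97X-D/6-311+G(d,p)//B3LYP-D3(BJ)/def2-SVP in the gas phase and a barrier of 15.0 kcal/mol in electronic energy above the separated molecules at ωB97X-D/def2-TZVP//B3LYP-D3(BJ)/def2-SVP in the gas phase.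

What of the two ends of the step? The series opens with a reaction energy in electronic energy between the separate, relaxed molecules of the two sides at B3LYP-D3(BJ)/def2-SVP in the gas phase that comes to -63.5 kcal/mol. Next comes a reaction energy in electronic energy between the separate, relaxed molecules of the two sides at B3LYP-D3(BJ)/6-31G(d)//B3LYP-D3(BJ)/def2-SVP in the gas phase that comes to -65.2 kcal/mol. Then stands a reaction energy in electronic energy between the separate, relaxed molecules of the two sides at B3LYP/def2-SVP//B3LYP-D3(BJ)/def2-SVP in the gas phase that comes to -59.1 kcal/mol. After it comes a reaction energy in electronic energy between the separate, relaxed molecules of the two sides at B3LYP/6-31G(d)//B3LYP-D3(BJ)/def2-SVP in the gas phase that comes to -60.9 kcal/mol. The remaining levels give a reaction energy in electronic energy between the separate, relaxed molecules of the two sides at ωB97X-D/6-311+G(d,p)//B3LYP-D3(BJ)/def2-SVP in the gas phase that comes to -64.3 kcal/mol and a reaction energy in electronic energy between the separate, relaxed molecules of the two sides at ωB97X-D/def2-TZVP//B3LYP-D3(BJ)/def2-SVP in the gas phase that comes to -64.1 kcal/mol.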